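Student: When `[CH:5]#[N+:4][CH2-:1]` meets `[CH2:2]=[CH:3]SCC`, how do I follow the ring closure from one end of the path to the other?

Tutor: Start with the bonds. C5-C3 forms, and C1-C2 forms. These two lines are absent in the starting materials and present in the product `CCS[C@H]1C=NCC1`. With labels the whole change is `[CH:5]#[N+:4][CH2-:1].CCS[CH:3]=[CH2:2]>>CCS[C@H:3]1[CH:5]=[N:4][CH2:1][CH2:2]1`.

Now read the partners as drawn. In `[CH:5]#[N+:4][CH2-:1]` the nitrogen N4 carries a formal positive charge and stands between two carbons: C5, drawn with a triple bond to N4, and C1, a methylene carbon with a formal negative charge. In `CCS[CH:3]=[CH2:2]` the double bond joins C3 and C2. C3 carries the ethylthio group, and C2 is the methylene end. In the product, C3 and C2 are joined by a single line, so C3-C2 drops to a single bond, while C5-N4 drops from a triple to a double bond. The product ring holds five atoms, four carbons and one nitrogen, and the sulfur substituent sits on the ring carbon next to the carbon of the carbon-nitrogen double bond.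

That leaves several things open. Where do the two pairs of carbons stand near the start of the stretch in which the bonds change? How high is the climb? Where on the path does the transition state lie? Do the two new bonds change together or one after the other?

Two conventions come ahead of any number. On the bonds, bond orders are Wiberg bond orders in the IAO basis. On the energies, what follows is electronic energy at B3LYP-D3(BJ)/def2-SVP in the gas phase wherever nothing else is named, with each barrier counted from the complex of the two partners.

Look at the reactant end, and there at the two carbon-carbon gaps that have to close. The calculation finds that at 2% of the stretch of the path in which the bonds change the electronic energy at B3LYP-D3(BJ)/def2-SVP in the gas phase is 6.4 kcal/mol above the complex of the two partners, with C5-C3 at 2.80 Å (bond order 0.06), C1-C2 at 2.86 Å (0.05).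

The next thing to ask for is the top of the profile. The computed path has a barrier of 10.4 kcal/mol in electronic energy above the complex of the two partners at B3LYP-D3(BJ)/def2-SVP in the gas phase. On the same geometries, a second treatment yields a barrier of 11.4 kcal/mol in electronic energy above the complex of the two partners at ωB97M-V/def2-TZVP//B3LYP-D3(BJ)/def2-SVP in the gas phase.

Where does that top sit? In this calculation the transition state lies at 37% of the stretch of the path in which the bonds change. As for its character, judged by how far the bond changes have come, the transition state is early.

Move on past the top and look again at the same two distances and their bond orders, side by side. There, at 50% of the stretch of the path in which the bonds change the electronic energy at B3LYP-D3(BJ)/def2-SVP in the gas phase is 7.7 kcal/mol above the complex of the two partners, with C5-C3 at 2.27 Å (bond order 0.40), C1-C2 at 2.28 Å (0.45).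

What remains is the question of sequence. On that, along the path C1-C2 and C5-C3 change together.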